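In `CC(C)(c1cccc(F)c1)[CH:1]=[O+:5][BH3-:3]>>CC(C)(c1cccc(F)c1)[CH2:1][O:5][BH2:3]`, H3-C1 forms and B3-H3 breaks. The hydrogen H3 passes from boron to carbon within one molecule. That molecule is the adduct of borane with an aldehyde. B3 and O5 are joined by a single bond, and the drawing places a formal negative charge on B3 and a formal positive charge on O5. B3 carries three hydrogens, H3 among them. C1, the formyl carbon of the aldehyde, is double-bonded to O5 and carries one hydrogen. B3 and C1 both stand on O5, and H3 moves between these two neighbours of the same oxygen. Attached to C1 is a quaternary carbon bearing two methyl groups and a phenyl ring, and that ring has a fluorine at a meta position. In the same step C1-O5 drops to a single bond. The product is a neutral alkoxyborane: C1 is now a methylene carbon bearing the former H3, O5 links C1 and B3 through single bonds with no formal charge, and B3 now bears two hydrogens.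

The numbers of 44 reactions of our own computing, each, as drawn, a hydride shift from boron to carbon in the Lewis adduct of a borane and a carbonyl compound, stand together on a card (a summary in numbers, counted over reactions of one class) of this reaction's class; they all start from the adduct of formaldehyde, an aldehyde whose formyl group stands on a saturated carbon, methyl glyoxylate, or a ketone, and borane or dimethylborane, and have their barrier counted from that adduct, not from the free reactants. The setting: electronic energy, ωB97M-V/def2-TZVP//B3LYP-D3(BJ)/def2-SVP, the gas phase; a barrier is measured from the minimum at the reactant end of the path. 13.2 kcal/mol is the card's median barrier, and 11.0 kcal/mol to 14.8 kcal/mol holds eight of ten of its barriers. On its own members, one left out at a time, the card's estimate errs by 1.1 kcal/mol on the mean and stays within two kcal/mol for 82% of them. Left out in its turn, this reaction is given 13.2 kcal/mol. The barrier that the calculation finds for this reaction is 13.5 kcal/mol. The range of eight in ten of the card's barriers has this one inside it. The estimate stands 0.3 kcal/mol too low, which is smaller than the 1.1 kcal/mol that the card errs by on the mean. At the saddle point, for H3-C1 eight of ten of the card's reactions have 1.95 Å to 2.12 Å, the card estimates 2.06 Å, and the calculation gives 2.08 Å; for B3-H3 eight of ten of the card's reactions have 1.24 Å to 1.26 Å, the card estimates 1.24 Å, and the calculation gives 1.24 Å.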